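The bonds to be made and broken are found by reading the atom labels across the reaction `C1C[C:7](=[O+:6][O-:3])C1.[NH3:2]>>C1C[C:7]([O:6][OH:3])([NH2:2])C1`. The step drawn here, read from left to right, is an addition of an N-H bond across a carbonyl oxide. One reactant is a carbonyl oxide built on a four-membered carbon ring, and the other is ammonia. The one product is a four-membered carbon ring that bears an amino group and a hydroperoxy group on the same ring carbon. In the carbonyl oxide, the ring carbon C7 has a double bond to O6, which carries a formal positive charge, and the terminal oxygen O3 carries a formal negative charge. Ammonia supplies N2 and H2. On the product side, the new bond C7-N2 forms and C7-O6 drops to a single bond. The new bond O3-H2 forms at the terminal oxygen, and N2-H2 breaks. Neither formal charge remains in the product, where N2 has two hydrogens and the former H2 stands on O3. For both reaction energies the reactant side's energy is taken off the product side's: a difference between the separate, relaxed molecules of the two sides; throughout this class two molecules become one; everything here is at B3LYP-D3(BJ)/def2-SVP in the gas phase, the geometries and harmonic frequencies too; each species counts as an ideal gas at 1 atm, 298.15 K; what is called the entropy term is minus the temperature times the change of entropy: plus where entropy is lost, minus where it is gained. The electronic reaction energy of this step, -48.8 kcal/mol, becomes -33.1 kcal/mol in free energy: the correction amounts to +15.7 kcal/mol. +12.4 kcal/mol is the entropy term by itself: two freely moving molecules have become one, which trades translation and rotation for vibration; beside the entropy term stands +3.3 kcal/mol of zero-point energy and thermal enthalpy. Over 30,148 computed steps of every class in which two molecules become one (up to 28 non-hydrogen atoms), the corrections centre on a median of +18.1 kcal/mol, with four in five between +16.0 kcal/mol and +19.8 kcal/mol; for a step whose class is not counted, that gives the rule by the count of molecules: electronic reaction energy plus 18.1 kcal/mol, margin 2.1 kcal/mol. That margin comes from the classes counted, most of them cycloadditions, and does not hold for every class: many steps that join two molecules add only about 15 kcal/mol. +15.8 kcal/mol is the median correction of 41 counted steps of this one class; four in five of them lie from +13.9 kcal/mol to +17.2 kcal/mol; this step lies inside that range. To estimate the reaction energy in free energy of a further step of this class, add 15.8 kcal/mol to its electronic reaction energy and allow a margin of 1.9 kcal/mol, and at least four in five of the counted corrections lie that near the median; the margins told here describe the correction's spread, not the reaction energy's accuracy. For this step the estimate by the count of molecules is -30.7 kcal/mol, the computed value -33.1 kcal/mol: 2.4 kcal/mol away, outside the count's margin of 2.1 kcal/mol. With the class's median instead, -48.8 kcal/mol plus 15.8 kcal/mol makes -33.0 kcal/mol, 0.1 kcal/mol away from the computed -33.1 kcal/mol, inside the class's margin of 1.9 kcal/mol; of the two the class's rule lands nearer.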